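`[CH:3]#[N+:4][NH-:8].Fc1c(F)c(F)c([C:1]#[CH:6])c(F)c1F>>Fc1c(F)c(F)c(-[c:1]2[cH:3][n:4][nH:8][cH:6]2)c(F)c1F`

`[CH:3]#[N+:4][NH-:8].c1coc([C:1]#[CH:6])n1>>c1coc(-[c:1]2[cH:3][n:4][nH:8][cH:6]2)n1`

Read from left to right, both reactions drawn here are of one class: each is a 1,3-dipolar cycloaddition of a nitrile imine to an alkyne.

One group is all that differs between the two drawings: the substituent on C1. The pentafluorophenyl member has a benzene ring on C1 whose other five ring carbons each bear a fluorine. The oxazol-2-yl member has a ring of five atoms there, with one oxygen and one nitrogen, joined to C1 through the carbon that lies between those two heteroatoms. In each member this group stands on an alkyne: C1 is triple-bonded to C6, and C6 bears a hydrogen. The partner is the same in both members, the parent nitrile imine, a chain of three atoms. C3 bears a hydrogen and is triple-bonded to N4, which carries the formal positive charge; N4 is singly bonded to N8, which bears a hydrogen and the formal negative charge. Two bonds form in both reactions, C3-C1 and N8-C6, and none breaks as drawn. C3-N4 and C1-C6, triple on the left, end up as bonds of the new ring. The varied group sits directly on C1, an atom that gains a bond. Each product is a pyrazole, a ring of five atoms running C1, C3, N4, N8, C6, with a hydrogen on N8 and the varied group on C1.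

The two barriers have the same kind of zero: the separated molecules; the energies at both levels rest on the geometries optimised at B3LYP-D3(BJ)/def2-SVP; electronic energy and the gas phase apply to every barrier here; at 1.0 kcal/mol or less a gap counts as too close to call.

The barriers at M06-2X/def2-TZVP are 9.3 kcal/mol for the pentafluorophenyl member and 5.7 kcal/mol for the oxazol-2-yl member: the two lie 3.6 kcal/mol apart, and the oxazol-2-yl member has the lower barrier.

At ωB97M-V/def2-TZVP, the pentafluorophenyl member has a barrier of 8.0 kcal/mol and the oxazol-2-yl member one of 4.8 kcal/mol; between the two lies a gap of 3.2 kcal/mol, the oxazol-2-yl member being the lower.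

The barriers move by -1.3 kcal/mol for the pentafluorophenyl member and by -0.9 kcal/mol for the oxazol-2-yl member between M06-2X/def2-TZVP and ωB97M-V/def2-TZVP; the oxazol-2-yl member's barrier less the pentafluorophenyl member's makes a gap of -3.6 kcal/mol before the change and of -3.2 kcal/mol after, a move of 0.4 kcal/mol.

With 209 pairs of 212 reactions of this class counted, 1.5 kcal/mol is the median size of a barrier's move and 0.2 kcal/mol that of a gap's; eight of ten gaps move by 0.4 kcal/mol or less; 122 of the pairs have a gap that is called at M06-2X/def2-TZVP: at ωB97M-V/def2-TZVP the order is kept in 111 of these, turned round in none and too close to call in 11; the class's count takes in this pair too.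

For a further pair of this class, what the gap is at M06-2X/def2-TZVP serves as the estimate at ωB97M-V/def2-TZVP, and eight of ten stay within 0.4 kcal/mol of that; a single barrier is another matter: its median move, 1.5 kcal/mol, is at least twice the gap's, 0.2 kcal/mol; these numbers leave aside how near either level comes to the truth.

Worked on this pair: a move of 0.4 kcal/mol, within the allowance of 0.4 kcal/mol; the pair's order holds: the oxazol-2-yl member has the lower barrier at M06-2X/def2-TZVP and at ωB97M-V/def2-TZVP.

How often such an estimate holds was counted on some computed cases of the class; for further cases it may hold less often.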